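Every bond stays, and the methylpiperazine, the pyridine ring and the fused bicyclic core stand as drawn on both sides of this step. Here is the molecule: `n1c(c2nc(ncc2[nH]1)[N:2]1[C@@H:6]([CH3:8])[CH2:1][CH2:5][CH2:7][C@H:4]1[CH3:3])-c1cnc(cc1)N1C[C@H](NCC1)C`. No bond forms or breaks: this is a piperidine ring passing out of its chair. That ring is C4-C7-C5-C1-C6-N2, attached through N2 to the bicyclic core, with a methyl group on each carbon bonded to N2. Behind both energies and geometries stands OrbMol v2, a neural network potential.

The forecaster read the ring as the cis compound, with C3 and C8 on the same face. N2 looked almost flat, its lone pair spread into the electron-poor aromatic ring, and equatorial methyl groups then lay in that ring's plane against the atoms flanking the attachment carbon, which pointed to a diaxial chair despite the contact between C3 and C8 across the nitrogen. Leaving the chair splayed those methyl groups apart, and the forecaster counted that relief against the ordinary cost of a twist-boat, with the nitrogen still conjugated, and placed the end only modestly above the start. The barrier was pictured as a half-chair passage with eclipsing around C7-C5-C1. The flat nitrogen eased torsion on its side of the ring and the start was already strained, which put the barrier below the ordinary figure. The piperazine and the bicyclic parts were taken as spectators.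

The potential was trained to match ωB97M-V/def2-TZVPD. C3 on C4 is axial and C8 on C6 is axial in the starting chair. The path starts from this chair, which need not be the lower one. The ring begins as a chair and finishes as a twist-boat. In the chair the sum of the three bond angles at N2 is about 355°, at the saddle point 360°, in the twist-boat about 355°. The total pucker of the ring moves from 0.52 Å through 0.53 Å at the transition state to 0.69 Å. Gas-phase electronic energy is meant, measured from the first minimum. The ring crosses a 7.7 kcal/mol barrier on its way out of the chair. A single starting conformer lies behind the barrier. The forecast of 8.0 kcal/mol for the barrier ended up 0.3 kcal/mol too high. The end lies 4.7 kcal/mol above the start. The twist-boat faces a barrier of 3.0 kcal/mol for the way back. For end minus start the guess was 2.8 kcal/mol, 1.9 kcal/mol too low. The step stops before the inverted chair, which was not calculated.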